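In `CO[C@H:6]1[C:2](=O)[CH:5]=[C:7]1c1cccc(C#N)c1>>CO/[CH:6]=[C:7](\c1cccc(C#N)c1)[CH:5]=[C:2]=O`, the reactant is a four-membered ring in which each ring carbon carries something different. C2 is the carbonyl carbon. Its neighbour C6 bears a methoxy group and a hydrogen, and C7, the other neighbour of C6, bears a phenyl ring with a cyano group in the meta position. C5, between C2 and C7, bears a hydrogen and is doubly bonded to C7. Read across the arrow, C2-C6 breaks, C7-C6 rises to a double bond, C5-C7 drops to a single bond and C2-C5 rises to a double bond. The product is an open chain with the methoxy group on C6 at one end and the oxygen on C2 at the other, while the cyanophenyl group stays on C7.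

As drawn, from left to right, this step is an electrocyclic ring opening of a cyclobutenone to a vinylketene.

The saddle point and the minima on both sides were optimised at B3LYP-D3(BJ)/def2-SVP in gas phase, and each further level discussed here is a single point on those structures. How high is the barrier at the geometry's own level? How far does that number differ at each of the other levels, and does the reaction energy keep its sign from one level to the next?

Barriers are counted from the reactant at its lowest located minimum; unless something else is named they are given in electronic energy, in the gas phase, at B3LYP-D3(BJ)/def2-SVP. For this step the calculation gives a 21.4 kcal/mol barrier at B3LYP-D3(BJ)/def2-SVP in the gas phase, in electronic energy, above the reactant at its lowest located minimum. Between the two minima it places a reaction energy of -2.3 kcal/mol at B3LYP-D3(BJ)/def2-SVP in the gas phase, in electronic energy, between the reactant and the product, each at its lowest located minimum.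

Begin with the level whose functional carries the same name as that of the geometry's own level, here paired with another basis set. This single point yields a 22.1 kcal/mol barrier at B3LYP/6-31G(d)//B3LYP-D3(BJ)/def2-SVP in the gas phase, in electronic energy, above the reactant at its lowest located minimum. For the step as a whole it has a reaction energy of -0.1 kcal/mol at B3LYP/6-31G(d)//B3LYP-D3(BJ)/def2-SVP in the gas phase, in electronic energy, between the reactant and the product, each at its lowest located minimum. From B3LYP-D3(BJ)/def2-SVP to B3LYP/6-31G(d)//B3LYP-D3(BJ)/def2-SVP the barrier, counted from the reactant at its lowest located minimum, moves by 0.7 kcal/mol, which counts as about the same; both barriers are in electronic energy in the gas phase.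

Keeping that basis set and changing the functional leads to the next level. The saddle point then carries a 25.8 kcal/mol barrier at M06-2X/6-31G(d)//B3LYP-D3(BJ)/def2-SVP in the gas phase, in electronic energy, above the reactant at its lowest located minimum. The two minima are separated by a reaction energy of 0.5 kcal/mol at M06-2X/6-31G(d)//B3LYP-D3(BJ)/def2-SVP in the gas phase, in electronic energy, between the reactant and the product, each at its lowest located minimum. From B3LYP-D3(BJ)/def2-SVP to M06-2X/6-31G(d)//B3LYP-D3(BJ)/def2-SVP the barrier, counted from the reactant at its lowest located minimum, rises by 4.4 kcal/mol; both barriers are in electronic energy in the gas phase.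

The next level returns to the basis set of the geometry's own level, with a different functional. Here the step has a 23.7 kcal/mol barrier at PBE0-D3(BJ)/def2-SVP//B3LYP-D3(BJ)/def2-SVP in the gas phase, in electronic energy, above the reactant at its lowest located minimum. The product and reactant stand apart by a reaction energy of 1.5 kcal/mol at PBE0-D3(BJ)/def2-SVP//B3LYP-D3(BJ)/def2-SVP in the gas phase, in electronic energy, between the reactant and the product, each at its lowest located minimum. From B3LYP-D3(BJ)/def2-SVP to PBE0-D3(BJ)/def2-SVP//B3LYP-D3(BJ)/def2-SVP the barrier, counted from the reactant at its lowest located minimum, rises by 2.3 kcal/mol; both barriers are in electronic energy in the gas phase.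

One level remains, and both its functional and its basis set differ from those named so far. On the same structures it gives a 25.6 kcal/mol barrier at ωB97X-D/6-311+G(d,p)//B3LYP-D3(BJ)/def2-SVP in the gas phase, in electronic energy, above the reactant at its lowest located minimum. Across the whole step it has a reaction energy of 1.1 kcal/mol at ωB97X-D/6-311+G(d,p)//B3LYP-D3(BJ)/def2-SVP in the gas phase, in electronic energy, between the reactant and the product, each at its lowest located minimum. From B3LYP-D3(BJ)/def2-SVP to ωB97X-D/6-311+G(d,p)//B3LYP-D3(BJ)/def2-SVP the barrier, counted from the reactant at its lowest located minimum, rises by 4.2 kcal/mol; both barriers are in electronic energy in the gas phase.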